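The bonds to be made and broken stand in the drawing `COC(=O)[C:2](C(=O)OC)([CH3:1])[Se@:6](C)=[O:4]>>COC(=O)[C:2](C(=O)OC)=[CH2:1].C[Se:6][OH:4]`: H1-O4 has to form, while H1-C1 and C2-Se6 have to break. The step drawn here, read from left to right, is a selenoxide syn elimination. In the reactant `COC(=O)[C:2]([CH3:1])(C(=O)OC)[Se@:6](C)=[O:4]`, Se6 is a stereocentre as drawn and carries a methyl group, the doubly bonded oxygen O4 and the carbon C2. C2 has no hydrogen of its own: it bears Se6, two methyl ester groups and C1. C1 is the carbon of a methyl group, and H1 is one of its three hydrogens. The chain of atoms from O4 through Se6, C2 and C1 ends at H1, and at the saddle point the reacting atoms form a ring of five atoms. Two molecules stand on the product side. In `[CH2:1]=[C:2](C(=O)OC)C(=O)OC`, C1-C2 rises to a double bond, and C1 is now a methylene end with two hydrogens. In `C[Se:6][OH:4]`, Se6-O4 drops to a single bond; O4 now bears Se6 and the former H1, and Se6 bears the methyl group and O4. In this class one molecule passes through the saddle point; its barriers here are measured from the reactant at its lowest located minimum, at B3LYP-D3(BJ)/def2-SVP, on that level's own geometries and harmonic frequencies, the gas ideal at 1 atm, 298.15 K. The Gibbs free energy of activation is the electronic barrier plus the changes in zero-point energy and thermal enthalpy, plus the entropy term, which is minus the temperature times the change in entropy. The electronic barrier of this step, 12.9 kcal/mol, becomes 10.7 kcal/mol in free energy: the correction amounts to -2.2 kcal/mol. With 158 of the class's steps counted the median correction is -3.6 kcal/mol; four in five range from -4.4 kcal/mol to -2.9 kcal/mol; the step told here lies over that range. For a further step of the class: its electronic barrier less 3.6 kcal/mol, margin 0.8 kcal/mol: enough in at least four of five counted steps. For this step the median correction gives 9.3 kcal/mol, the computed barrier 10.7 kcal/mol: a gap of 1.4 kcal/mol, outside the margin. This step's electronic barrier is better taken from ωB97M-V/def2-TZVP, which on the same geometries gives 22.6 kcal/mol.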